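On the left of this step, the aryl azide `O=[N+]([O-])c1cccc([N:2]=[N+:5]=[N-:9])c1` has its azide group on a benzene ring, and a nitro group stands on the same ring with one ring carbon between the two points of attachment. The azide chain runs N2, N5, N9, with N2 on the benzene ring, the formal plus charge on N5 and the formal minus charge on N9. Its partner is cyclopropene, `C1[CH:6]=[CH:7]1`: C6 and C7 are the two carbons of the double bond, each with one hydrogen, and a methylene group links them in a three-membered ring. On the right stands one molecule, `O=[N+]([O-])c1cccc([N:2]2[N:5]=[N:9][C@H:7]3C[C@@H:6]23)c1`.

As drawn, from left to right, this step is a 1,3-dipolar cycloaddition of an azide to an alkene.

Two bonds form: N2-C6 and N9-C7. Each joins one end of the azide chain to one carbon of the double bond. N2-N5, drawn double in the azide, drops to a single bond in the product. C6-C7 drops to a single bond too. The formal charges on N5 and N9 are gone from the product drawing. The new ring has five atoms, N2, N5, N9, C7 and C6, and it shares the C6-C7 edge with the three-membered carbon ring. In cyclopropene C6 and C7 carry the same groups; in the product C6 is the carbon on the aryl-bearing nitrogen and C7 the carbon on N9. Both are drawn as stereocentres in the product.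

Energies, geometries and harmonic frequencies alike come from B3LYP-D3(BJ)/def2-SVP, gas phase; each reaction energy is the difference between the separate, relaxed molecules of the two sides: what the product side has, less what the reactant side has; the class is one in which two molecules become one; free energies are for ideal gases at 298.15 K, each species at 1 atm. The electronic reaction energy of this step, -55.3 kcal/mol, becomes -37.6 kcal/mol in free energy: the correction amounts to +17.7 kcal/mol. By itself the entropy term is +14.2 kcal/mol: of two molecules' translation and rotation only one molecule's is left in the product; the rest of the correction, +3.5 kcal/mol, is zero-point energy and thermal enthalpy. Taking every class together, over 22,021 computed steps in which two molecules become one, none larger than 28 non-hydrogen atoms, the median correction is +18.1 kcal/mol, four in five from +16.1 kcal/mol to +19.7 kcal/mol; so a step of no known class is estimated by its electronic reaction energy plus 18.1 kcal/mol, with 2.0 kcal/mol as the margin. The margin is too narrow for some kinds of joining, though, whose correction is only about 15 kcal/mol. In this class by itself 636 steps are counted: a median correction of +17.5 kcal/mol, with four in five from +16.6 kcal/mol to +18.5 kcal/mol; the step told here stands inside that range. The class's rule gives a further step's reaction energy in free energy as its electronic reaction energy plus 17.5 kcal/mol, give or take 1.0 kcal/mol, as far as that range reaches from the median; the margins told here describe the correction's spread, not the reaction energy's accuracy. On this step the coarser rule gives -37.2 kcal/mol against -37.6 kcal/mol computed: 0.4 kcal/mol apart, inside the coarser rule's margin of 2.0 kcal/mol. The class's rule, worked likewise: -55.3 kcal/mol plus 17.5 kcal/mol gives -37.8 kcal/mol, 0.2 kcal/mol from the computed -37.6 kcal/mol, inside the class's margin of 1.0 kcal/mol; of the two the class's rule lands nearer.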